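`[CH:7]#[N+:8][O-:1].CCS(=O)(=O)[C:5]#[N:9]`

The ring of atoms in which the bonds change has five members at the saddle point: O1, N8, C7, N9 and C5. The reaction as drawn is `[CH:7]#[N+:8][O-:1].CCS(=O)(=O)[C:5]#[N:9]>>CCS(=O)(=O)[c:5]1[o:1][n:8][cH:7][n:9]1`. As drawn, from left to right, this step is a 1,3-dipolar cycloaddition of a nitrile oxide to a nitrile.

The nitrile oxide `[CH:7]#[N+:8][O-:1]` is a chain of three heavy atoms. C7 carries one hydrogen and is triply bonded to N8. N8 has the formal positive charge and is singly bonded to O1, which has the formal negative charge. The two ends of this chain, C7 and O1, are the atoms that take up new bonds. The nitrile `CCS(=O)(=O)[C:5]#[N:9]` has its cyano group on sulfur: C5 is triply bonded to N9 and singly bonded to the sulfur of an ethylsulfonyl group. That sulfur also carries two doubly bonded oxygens and an ethyl group, and the whole group stands unchanged on both sides of the arrow. N9 carries no substituent.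

Two bonds form between the molecules. C7-N9 is a new bond, and it joins the carbon with the hydrogen to the nitrogen of the cyano group. O1-C5 is a new bond, and it joins the oxygen of the nitrile oxide to the carbon with the sulfonyl group. C7-N8, triple on the left, drops to a double bond. N9-C5, triple on the left, drops to a double bond too. N8-O1 is drawn single on both sides of the arrow.

The product `CCS(=O)(=O)[c:5]1[n:9][cH:7][n:8][o:1]1` has a new ring of one oxygen, two nitrogens and two carbons, and the formal charges are gone. C5 now bears O1, N9 and the ethylsulfonyl group, and C7 bears N8, N9 and its hydrogen.

Counted from the separated molecules; in this class two molecules meet at the saddle point; all at B3LYP-D3(BJ)/def2-SVP, geometries and harmonic frequencies too, as ideal gases at 298.15 K and 1 atm each. Added here are the changes in zero-point energy and thermal enthalpy and the entropy term, which is minus the temperature times the change in entropy. In electronic energy 7.5 kcal/mol, in free energy 20.1 kcal/mol: this reaction's correction comes to +12.6 kcal/mol. The entropy term alone comes to +12.0 kcal/mol: at the saddle point two molecules move as one unit, and free motion has turned into vibration. Four in five of 56 counted reactions of the class show a correction from +11.7 kcal/mol to +13.6 kcal/mol, median +12.7 kcal/mol; here it lies inside that range. Among these reactions a correction of +12.7 kcal/mol brought the electronic barrier to the one in free energy, within a margin of 1.0 kcal/mol, in at least four cases in five. Here: 20.2 kcal/mol by the sum, 20.1 kcal/mol by the calculation: 0.1 kcal/mol apart, inside the margin.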